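In `C[CH:6]([CH:2]=O)[CH2:7][CH2:9]O>>C[CH:6]=[CH2:7].O=[CH:2][CH2:9]O`, C9-C2 forms. C6-C2 and C9-C7 break.

The steps of its class are taken from two public data sets and computed anew: those in which the same pattern of bonds between the same elements forms, breaks and changes in order.

What does the reactant carry at these atoms? It is `C[CH:6]([CH:2]=O)[CH2:7][CH2:9]O`, an open-chain aldehyde with a hydroxyl group at the far end of its carbon chain. The chain runs C2, C6, C7, C9. C2 is the aldehyde carbon and bears the doubly bonded oxygen and one hydrogen. C6 is a branch point and bears a methyl group and one hydrogen. C7 is a methylene carbon with two hydrogens. C9 is a methylene carbon too, and it bears the hydroxyl group.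

Which of the atoms take part? All four carbons of the chain do. Each of them has one bond on the list, or two: C2 and C9 each lose a bond and gain one, while C6 and C7 each lose a bond and share the C6-C7 bond, which rises to a double bond. The two oxygens and all the hydrogens stay where they are drawn, and the aldehyde group stays whole. All the species are neutral, with no formal charge on any atom.

What shape do the reacting atoms take on the path? At the saddle point, C2, C6, C7 and C9 form a ring of four atoms.

What is new in the products? One molecule is propene, `[CH2:7]=[CH:6]C`, with its new double bond between C6, which bears the methyl group, and the methylene end C7. The other is glycolaldehyde, `O=[CH:2][CH2:9]O`, in which the new C9-C2 bond puts the aldehyde carbon on the carbon that bears the hydroxyl group.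

The geometries come from B3LYP-D3(BJ)/def2-SVP; the barriers, electronic energies in the gas phase, count from the minimum at the reactant end of the path.

This step's barrier is 90.9 kcal/mol at B3LYP/def2-SVP and 91.0 kcal/mol at B3LYP-D3(BJ)/def2-SVP: it moves by +0.1 kcal/mol.

Its class, 413 steps computed alike, has a median of -0.5 kcal/mol for that change, with eight of ten from -1.3 kcal/mol to +0.1 kcal/mol: this step lies at the upper edge of that span.

The class's median move, -0.5 kcal/mol, is small: what counts on a next step of this class computed alike is the allowance: the barrier at B3LYP/def2-SVP with the median added came within 0.8 kcal/mol of the barrier at B3LYP-D3(BJ)/def2-SVP in eight of ten or more of these steps.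

This step's own sum, 90.4 kcal/mol, misses its barrier at B3LYP-D3(BJ)/def2-SVP by 0.6 kcal/mol: within the allowance; without the median added the miss is 0.1 kcal/mol; this step is itself among the 413 steps counted.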